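In `CC(C)[C@H:8]1[CH:1]=[C:3](C(F)(F)F)[O:7]1>>CC(C)/[CH:8]=[CH:1]/[C:3](C(F)(F)F)=[O:7]` the bond that has to be broken is O7-C8, and the bonds that have to be made are the second bonds of O7-C3 and C1-C8. The step drawn here, read from left to right, is a four-electron ring opening of a 2H-oxete. The reactant is a four-membered ring of one oxygen atom and three carbon atoms, with one carbon-carbon double bond as an edge of the ring and one saturated ring carbon. The product is an open chain, an unsaturated ketone with its carbon-carbon double bond directly next to the carbonyl group. In the ring, the double bond is C3-C1, and it drops to a single bond in the chain. O7 has two single bonds on the reactant side, one to C3 and one to C8; on the product side it is the carbonyl oxygen, bonded to C3 alone. The isopropyl group stands on C8, which is a stereocentre in the ring and an alkene carbon in the chain. The stereocentre is gone on the product side, and the new C1-C8 double bond is drawn trans, with the isopropyl group and the carbonyl carbon C3 on opposite sides. The trifluoromethyl group stands on C3, and in the product that carbon is the carbonyl carbon of a trifluoromethyl ketone. For both reaction energies the reactant side's energy is taken off the product side's: a difference between the reactant and the product, each at its lowest located minimum; throughout this class one molecule becomes another; geometries, harmonic frequencies and energies are all computed at B3LYP-D3(BJ)/def2-SVP in the gas phase. This step's reaction energy is -27.2 kcal/mol in electronic energy and -27.5 kcal/mol with zero-point energy: a correction of -0.3 kcal/mol. Every vibration keeps some energy even at absolute zero, its zero-point energy; the number of molecules stays the same, so no free motion is traded for vibration: the correction comes from vibrations that have grown stiffer or softer. Across all classes, over 14,077 computed steps in which one molecule becomes another (none larger than 26 non-hydrogen atoms), the median of the corrections is 0.0 kcal/mol and four in five fall between -0.9 kcal/mol and +1.8 kcal/mol; for a step whose class is not counted, that gives: the electronic reaction energy as it stands, margin 1.8 kcal/mol. Narrowed to this class (319 counted steps) the median correction is -0.5 kcal/mol and four in five fall between -0.9 kcal/mol and -0.2 kcal/mol; the step told here stands inside that range. On a further step of the class the estimate of the reaction energy with zero-point energy is its electronic reaction energy less 0.5 kcal/mol, give or take 0.4 kcal/mol, that range's farthest reach from its median; such a margin covers the correction alone and says nothing of how accurate either reaction energy is. On this step the coarser rule adds nothing: -27.2 kcal/mol against -27.5 kcal/mol computed, 0.3 kcal/mol apart, inside the coarser rule's margin of 1.8 kcal/mol. With the class's median instead, -27.2 kcal/mol less 0.5 kcal/mol makes -27.7 kcal/mol, 0.2 kcal/mol away from the computed -27.5 kcal/mol, inside the class's margin of 0.4 kcal/mol; here the class's rule comes nearer.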